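Look at `CC(C)(C)[N+:6](=[CH2:5])[O-:1].COC(=O)[CH:9]=[CH2:7]>>COC(=O)[C@@H:9]1[CH2:5][N:6](C(C)(C)C)[O:1][CH2:7]1` and start with the bonds you have to make: C5-C9 and O1-C7 are the two new bonds. Anything to break? As drawn, no bond goes outright; C5-N6 drops to a single bond, and C9-C7 drops to a single bond. On the left, N6 carries the formal positive charge and O1 the formal negative one; on the right, both charges are gone. Now walk the new ring in the product: C9, C5, N6, O1, C7 and back to C9, five atoms, with the tert-butyl group on N6 and the methoxycarbonyl group on C9. As drawn, from left to right, this step is a 1,3-dipolar cycloaddition of a nitrone to an alkene.

The structure you care about is the saddle point between these two sides. It was located, along with the minima on both sides, at B3LYP-D3(BJ)/def2-SVP in the gas phase. At the saddle point the reacting atoms form a ring of five atoms, and the shape is exo, with the ester carbonyl group s-cis to the reacting C9-C7 double bond. Every other level you meet below is a single-point energy on those same structures. Two questions stand open. How high is the barrier at each level? And how far apart do the levels put it?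

To answer, you need a convention: unless something else is named, an energy here is an electronic energy at B3LYP-D3(BJ)/def2-SVP in the gas phase and a barrier is counted from the separated molecules. For the level that produced the structures, the calculation gives a barrier that comes to 3.4 kcal/mol in electronic energy above the separated molecules at B3LYP-D3(BJ)/def2-SVP in the gas phase. What about the others? Keep your eye on the level named in each number, one functional after another. One single point gives a barrier that comes to 10.9 kcal/mol in electronic energy above the separated molecules at B3LYP/6-31G(d)//B3LYP-D3(BJ)/def2-SVP in the gas phase. A second gives a barrier that comes to 11.3 kcal/mol in electronic energy above the separated molecules at B3LYP/def2-SVP//B3LYP-D3(BJ)/def2-SVP in the gas phase. A third gives a barrier that comes to 9.5 kcal/mol in electronic energy above the separated molecules at ωB97X-D/def2-TZVP//B3LYP-D3(BJ)/def2-SVP in the gas phase. The fourth gives a barrier that comes to 1.6 kcal/mol in electronic energy above the separated molecules at PBE0-D3(BJ)/def2-SVP//B3LYP-D3(BJ)/def2-SVP in the gas phase, and beside it stands a barrier that comes to 8.5 kcal/mol in electronic energy above the complex of the two partners at PBE0-D3(BJ)/def2-SVP//B3LYP-D3(BJ)/def2-SVP in the gas phase. One caution: in a basis of this size each partner borrows the other's basis functions once the two are close, which lowers the complex and the transition state by a few kcal/mol against the separated molecules (basis-set superposition).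

Now the other end of the path: where does the closed ring lie against the two starting molecules? Keep the same order of levels. You begin again with a -28.7 kcal/mol reaction energy in electronic energy between the separate, relaxed molecules of the two sides at B3LYP-D3(BJ)/def2-SVP in the gas phase. Next comes a -23.2 kcal/mol reaction energy in electronic energy between the separate, relaxed molecules of the two sides at B3LYP/6-31G(d)//B3LYP-D3(BJ)/def2-SVP in the gas phase. After that you have a -22.3 kcal/mol reaction energy in electronic energy between the separate, relaxed molecules of the two sides at B3LYP/def2-SVP//B3LYP-D3(BJ)/def2-SVP in the gas phase. The third single point gives a -29.3 kcal/mol reaction energy in electronic energy between the separate, relaxed molecules of the two sides at ωB97X-D/def2-TZVP//B3LYP-D3(BJ)/def2-SVP in the gas phase. The fourth gives a -36.3 kcal/mol reaction energy in electronic energy between the separate, relaxed molecules of the two sides at PBE0-D3(BJ)/def2-SVP//B3LYP-D3(BJ)/def2-SVP in the gas phase.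

Only now put each barrier against the level that produced the structures. How far is each one from it, and in which direction? Go in the same order as before. From B3LYP-D3(BJ)/def2-SVP to B3LYP/6-31G(d)//B3LYP-D3(BJ)/def2-SVP the barrier, counted from the separated molecules, rises by 7.5 kcal/mol; both barriers are in electronic energy in the gas phase. The dispersion term has a number of its own: at B3LYP-D3(BJ)/def2-SVP, in electronic energy, the D3(BJ) dispersion term lowers the barrier, counted from the separated molecules, by 7.9 kcal/mol. For the third single point, from B3LYP-D3(BJ)/def2-SVP to ωB97X-D/def2-TZVP//B3LYP-D3(BJ)/def2-SVP the barrier, counted from the separated molecules, rises by 6.1 kcal/mol; both barriers are in electronic energy in the gas phase. For the fourth, from B3LYP-D3(BJ)/def2-SVP to PBE0-D3(BJ)/def2-SVP//B3LYP-D3(BJ)/def2-SVP the barrier, counted from the separated molecules, falls by 1.8 kcal/mol; both barriers are in electronic energy in the gas phase.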